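`Cl[C:4]1=[C:2](Cl)[C:7](=[O:10])[C:9](=[O:5])[O:1]1>>[O+:5]#[C-:9].Cl[C:4](=[O:1])[C:2](Cl)=[C:7]=[O:10]`

`CC(C)[C:4]1=[C:2](Cl)[C:7](=[O:10])[C:9](=[O:5])[O:1]1>>CC(C)[C:4]([C:2](Cl)=[C:7]=[O:10])=[O:1].[C-:9]#[O+:5]`

The pair shown is made of two reactions of a single class: each time, from left to right as drawn, a loss of carbon monoxide from a furan-2,3-dione to an alpha-oxoketene.

The single change between the two structures is the group on C4: a chlorine atom in the chloro member, an isopropyl group in the isopropyl member. On the left-hand side of each reaction stands one molecule, a five-membered ring made of O1, C9, C7, C2 and C4, with the carbonyl oxygens O5 on C9 and O10 on C7. On the right-hand side stand two molecules: carbon monoxide, made of C9 and O5, and an open chain in which O1, C4, C2, C7 and O10 are joined in that sequence. Two ring bonds are gone on the right-hand side in both reactions, O1-C9 and C9-C7. No two atoms that are apart on the left-hand side are bonded on the right-hand side; what the right-hand side has anew is multiple bonding between atoms already joined. O1-C4 rises to a double bond, C7-C2 rises to a double bond, C9-O5 is drawn as a triple bond, and C2-C4 drops to a single bond. The changed group is bonded to C4 on each side: a ring carbon on the left, a carbonyl carbon of the chain on the right. C4 is itself an atom whose bonds change, and it stands next to O1, one end of the broken O1-C9 bond.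

Which member has the lower, that is the more negative, reaction energy is said only for differences above 1.0 kcal/mol; at neither level is a structure relaxed again: reactants and products stand as optimised at B3LYP-D3(BJ)/def2-SVP; what is compared throughout is the electronic reaction energy in the gas phase; either member's reaction energy is a difference between the separate, relaxed molecules of the two sides: right-hand side less left-hand side. The chloro member's reaction energy at M06-2X/def2-TZVP amounts to 7.8 kcal/mol, the isopropyl member's to 19.4 kcal/mol; the difference comes to 11.6 kcal/mol, and the lower value belongs to the chloro member. The reaction energies at ωB97M-V/def2-TZVP are 6.9 kcal/mol (the chloro member) and 19.0 kcal/mol (the isopropyl member): the chloro member is lower in reaction energy by 12.1 kcal/mol. Subtracting the chloro member's reaction energy from the isopropyl member's gives the energy of a formal exchange: the isopropyl member's reaction forwards, the chloro member's backwards. As the level changes, the chloro member's reaction energy shifts by -0.9 kcal/mol, the isopropyl member's by -0.4 kcal/mol; the difference between the two changes by 0.5 kcal/mol, from +11.6 kcal/mol to +12.1 kcal/mol. Within the class (391 counted pairs from 284 reactions), the median sizes are 0.7 kcal/mol for the shift of a reaction energy and 0.2 kcal/mol for the change of a difference; in eight pairs out of ten the change stays at 0.8 kcal/mol or less; for the 229 pairs that can be ranked at M06-2X/def2-TZVP, the ranking at ωB97M-V/def2-TZVP is the same in 212, reversed in none and too close to call in 17; this pair is one of the pairs counted for the class. Given a further pair from this class, the difference at M06-2X/def2-TZVP serves as the estimate at ωB97M-V/def2-TZVP, to within 0.8 kcal/mol eight times out of ten; the ranking is kept in 212 of 229 ranked pairs; a difference changes by 0.2 kcal/mol in the median, a reaction energy on its own shifts by 0.7 kcal/mol: at least twice as much; the 0.8 kcal/mol reflects how the differences scatter, not how accurate either level is. This pair: a change of 0.5 kcal/mol in the difference, within the 0.8 kcal/mol that covers eight pairs in ten; and the chloro member keeps the lower reaction energy from M06-2X/def2-TZVP to ωB97M-V/def2-TZVP.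

How often such an estimate holds was counted on some computed cases of the class; for further cases it may hold less often.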